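Drawn as `O=C(C[CH2:1]n1c2cc(ccc2oc1=O)Cl)O.[N:4]1(C(c2c(C1=O)cccc2)=O)[O:8]>>c12c(ccc(c1)Cl)oc(=O)n2[CH:1]CC(=O)O.C1(=O)c2ccccc2C([N:4]1[OH:8])=O`, the step requires H1-O8 to form and C1-H1 to break. Read left to right, the step is a hydrogen atom transfer to the phthalimide N-oxyl radical. In the substrate, C1 is a methylene carbon with two neighbours besides its hydrogens: the ring nitrogen of the chlorinated fused ring system, which also bears a carbonyl group, and a second methylene group, which carries the carboxylic acid. Neither the carboxylic acid group nor the chlorine is bonded to C1. In the phthalimide oxyl, O8 bears the unpaired electron and is bonded only to N4, and N4 is bonded to two carbonyl carbons. In the products, C1 bears the unpaired electron and O8 bears the former H1. N4-O8 is drawn as a single bond on both sides, and the drawing gives no hint of its length. Three questions are open. How long are H1-O8 and C1-H1 at the saddle? What length does N4-O8 take in each structure? What is the barrier, and where do the products lie?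

For the first question, the calculation places H1-O8 at 1.20 Å and C1-H1 at 1.33 Å at the saddle. For comparison, the optimised structures have C1-H1 at 1.09 Å at the path's reactant end and H1-O8 measuring 0.98 Å at the path's end. The bond between O8 and its nitrogen comes next, with N4-O8 at 1.25 Å at the start of the path, N4-O8 measuring 1.33 Å at the transition state and N4-O8 measuring 1.36 Å at the path's end. For the energies, gas-phase free energy (298 K, 1 atm, Grimme's treatment of low modes) is meant, counted from the complex of the two partners. The origin of the energies and structures is the neural network potential OrbMol v2. The potential stands in for ωB97M-V/def2-TZVPD. A small network taught on similar steps at the potential's target DFT level corrected each electronic energy. The climb comes out as a barrier of 21.2 kcal/mol. The balance between the two sides of the step comes to an energy change of 6.1 kcal/mol from start to end of the path, the products staying together as one complex. A single conformer and arrangement of the partners was followed, and a lower one is not ruled out. A hydrogen bond that is not drawn joins the former H1 to a carbonyl oxygen (three bonds from C1) at the end. Thermal terms stem from the uncorrected potential.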